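In `[OH:7][CH3:5].C/[CH:9]=[N:3]/N>>[O:7]=[CH2:5].C[CH2:9][NH:3]N`, the bonds to be made are H5-C9 and H7-N3, and the bonds to be broken are C5-H5 and O7-H7. The bonds that change in this step: a carbon-hydrogen bond forms, a hydrogen-nitrogen bond forms, a carbon-hydrogen bond breaks, a hydrogen-oxygen bond breaks, a carbon-oxygen single bond becomes a double bond and a carbon-nitrogen double bond becomes a single bond; the members of its class, steps that start from two molecules, drawn from a public data set and recomputed here, share this pattern. Of a structure only the changing bonds, and which of them have an atom in common, decide on membership; 8 non-hydrogen atoms is the largest member's size.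

The first molecule, `[CH3:5][OH:7]`, is methanol. Its oxygen O7 carries the hydroxyl hydrogen H7, and its carbon C5 carries three hydrogens, of which H5 is the one that takes part. Carbon C5 and oxygen O7 are the only non-hydrogen atoms of this molecule. The second molecule, `C/[CH:9]=[N:3]/N`, is the hydrazone of acetaldehyde. Its carbon C9 bears a methyl group and one hydrogen and is doubly bonded to N3, and N3 bears an amino group. Both molecules are neutral as drawn, with no formal charge on any atom. Methanol supplies both hydrogens and the hydrazone takes up both: H5 passes from C5 to C9, and H7 passes from O7 to N3, in the same step. At the saddle point the reacting atoms form a ring of six atoms: H7, O7, C5, H5, C9 and N3. The products are formaldehyde, `[CH2:5]=[O:7]`, in which C5-O7 is a new double bond, and ethylhydrazine, `C[CH2:9][NH:3]N`, in which C9 now bears the former H5, N3 now bears the former H7, and C9-N3 is a single bond.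

Electronic energies in the gas phase, barriers from the separated molecules; both levels on geometries from B3LYP-D3(BJ)/def2-SVP. Between M06-2X/def2-TZVP and ωB97M-V/def2-TZVP this step's barrier moves by -0.4 kcal/mol: from 33.1 kcal/mol to 32.7 kcal/mol. The class's own record, 31 steps computed alike: a median move of 0.0 kcal/mol, eight of ten from -1.0 kcal/mol to +0.5 kcal/mol: this step lies inside that span. The class's median move is small, 0.0 kcal/mol, so it is the allowance that counts; the barrier at ωB97M-V/def2-TZVP of a next step computed alike is estimated by its barrier at M06-2X/def2-TZVP with the class's median added, give or take 1.0 kcal/mol: of the steps counted, eight of ten or more bear that out. This step's own barriers, 33.1 kcal/mol at M06-2X/def2-TZVP and 32.7 kcal/mol at ωB97M-V/def2-TZVP, differ by 0.4 kcal/mol; once the median is added the distance is 0.4 kcal/mol (the sum: 33.1 kcal/mol): within the allowance. The 31 steps counted include this step.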